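Which bonds have to be made and broken in `CCOc1cc[c:3]([N+:4]#[C-:6])cc1>>CCOc1cc[c:3]([C:6]#[N:4])cc1`, and what barrier does the step have to pass?

As drawn, from left to right, this step is a rearrangement of an isocyanide to a nitrile.

C3-C6 has to form and C3-N4 has to break. Those are the two bonds that change between the drawn structures; the triple bond joining N4 and C6 stands on both sides. Reactant and product hold the same atoms, and nothing enters or leaves, so a single molecule carries the whole change.

The reactant is built on a benzene ring of six carbon atoms. Two of those carbons carry substituents, set para to each other, and the other four each carry a hydrogen. C3 is one of the two substituted ring carbons. Besides its two ring neighbours it bears N4, the nitrogen of the isocyano group. N4 has two neighbours as drawn, C3 and C6, and carries a formal positive charge. C6 is the terminal atom of the group: its one neighbour is N4, it bears no hydrogen, and it carries a formal negative charge. The ring carbon para to C3 bears an ethoxy group, an oxygen joined to the ring and to a two-carbon ethyl chain. That group and the four ring hydrogens are drawn the same on both sides, and none of their atoms carries a label.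

What is new in the product is the bond C3-C6: C3 now bears C6 in the place of N4, and N4 is the terminal atom of a cyano group, with C6 as its one neighbour. The formal charges of N4 and C6 are gone from this structure.

Counted from the reactant at its lowest located minimum; in this class one molecule passes through the saddle point; all at B3LYP-D3(BJ)/def2-SVP in the gas phase, the geometries and harmonic frequencies too. The energy that vibrations keep at absolute zero, the zero-point energy, differs between starting point and saddle point: that difference is added. This reaction's barrier: 42.4 kcal/mol in electronic energy, 40.8 kcal/mol with zero-point energy; the correction is -1.6 kcal/mol. 192 reactions counted for the class: a median correction of -1.6 kcal/mol, four in five between -1.8 kcal/mol and -1.6 kcal/mol. Taking 1.6 kcal/mol off the electronic barrier of each of these reactions gave the one with zero-point energy to within 0.2 kcal/mol in at least four cases in five: the margin to keep. 42.4 kcal/mol less 1.6 kcal/mol leaves 40.8 kcal/mol; computed: 40.8 kcal/mol; the gap, 0.0 kcal/mol, lies inside the margin.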